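Look at the reactant with me, `CC(C)(C)O/[CH:6]=[CH:9]/[O:5][CH2:4]/[CH:7]=[CH:1]/C`, and read off what sits where. C6 carries a tert-butoxy group and is double-bonded to C9. C9 is bonded to O5, O5 to the methylene carbon C4, C4 to C7, and C7 is double-bonded to C1, which carries a methyl group. You have a chain of six atoms with a double bond at each end and an oxygen inside it.

Now the product, `CC(C)(C)O[C@@H:6]([C@H:1](C)[CH:7]=[CH2:4])[CH:9]=[O:5]`. What has changed? C6-C1 forms. O5-C4 breaks. C9-O5 rises to a double bond, which gives the aldehyde, and C4-C7 rises to a double bond, which gives the vinyl group. C6-C9 drops to a single bond, and C7-C1 drops to a single bond. C6 and C1 are both stereocentres in the product, one bearing the tert-butoxy group and one the methyl group.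

What shape does the saddle point take? In the optimised structure the reacting atoms form a ring of six atoms, a chair. That saddle point and the minima on both sides were optimised at B3LYP-D3(BJ)/def2-SVP in the gas phase; every other level you meet below is a single point on those structures.

How high is the barrier, and how does the number depend on the level that is named with it? A convention before any number: energies are given in electronic energy at B3LYP-D3(BJ)/def2-SVP in the gas phase, unless something else is named, and a barrier is counted from the reactant at its lowest located minimum.

At the level of the geometries themselves you get a 21.7 kcal/mol barrier in electronic energy above the reactant at its lowest located minimum at B3LYP-D3(BJ)/def2-SVP in the gas phase. For the whole step the calculation finds a reaction energy of -15.5 kcal/mol in electronic energy between the separate, relaxed molecules of the two sides at B3LYP-D3(BJ)/def2-SVP in the gas phase.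

What happens when the dispersion term is left out? The single points then yield a 26.8 kcal/mol barrier in electronic energy above the reactant at its lowest located minimum at B3LYP/def2-SVP//B3LYP-D3(BJ)/def2-SVP in the gas phase, along with a reaction energy of -11.3 kcal/mol in electronic energy between the separate, relaxed molecules of the two sides at B3LYP/def2-SVP//B3LYP-D3(BJ)/def2-SVP in the gas phase. Stated as a shift, at B3LYP-D3(BJ)/def2-SVP, in electronic energy, the D3(BJ) dispersion term lowers the barrier, counted from the reactant at its lowest located minimum, by 5.0 kcal/mol.

And the remaining level, with its own name and its own basis set? Here the result is a 23.9 kcal/mol barrier in electronic energy above the reactant at its lowest located minimum at PBE0-D3(BJ)/def2-TZVP//B3LYP-D3(BJ)/def2-SVP in the gas phase, and the step comes out with a reaction energy of -15.5 kcal/mol in electronic energy between the separate, relaxed molecules of the two sides at PBE0-D3(BJ)/def2-TZVP//B3LYP-D3(BJ)/def2-SVP in the gas phase. For the barrier, set against B3LYP-D3(BJ)/def2-SVP, PBE0-D3(BJ)/def2-TZVP//B3LYP-D3(BJ)/def2-SVP raises the barrier, counted from the reactant at its lowest located minimum, by 2.2 kcal/mol, both in electronic energy in the gas phase.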